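Notes to self on the loss of a hydrogen molecule from the cyclic allyl ether `C1=C[CH2:7][O:3]CCC1`. Read the drawing before anything else. The molecule is a seven-membered ring with one oxygen and one carbon-carbon double bond in it. C7 is a methylene carbon, bonded on one side to the ring oxygen O3 and on the other to a carbon of the double bond. It carries the two hydrogens H7a and H7b. With labels the whole step is `C1=C[CH2:7][O:3]CCC1>>C1=C[C-:7]=[O+:3]CCC1.[H][H]`.

What has to happen, as drawn: C7-H7a breaks, C7-H7b breaks, and H7a-H7b forms, so both hydrogens leave from the same carbon as `[H][H]`. The other product, `[C-:7]1=[O+:3]CCCC=C1`, keeps the ring. In it C7 has no hydrogen left and is drawn with a negative formal charge, while O3 is drawn with a positive one, and O3-C7 rises to a double bond. Three of the named atoms, C7, H7a and H7b, make up the small ring at the transition state, and O3-C7 lies outside that ring.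

Now the guesses made from the structures alone. The forecaster reasoned that giving up two carbon-hydrogen bonds for a single bond between the hydrogens should cost a lot of energy. It reasoned that the transition state should therefore come late and look like the hydrogen-free ring beside an almost finished hydrogen molecule. The forecaster expected the neighbouring oxygen and the allylic position to soften the barrier compared with a plain hydrocarbon. On the sequence, the forecaster pictured an unsymmetrical departure in which H7a would set off first and swing toward H7b. It thought that the bond between the two hydrogens would close only afterwards, and that H7b would then let go. The forecaster concluded that the path would run as a stretching stage and then a stage of bond making and release, through a single transition state.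

Conventions for everything below: energies are given in electronic energy at B3LYP-D3(BJ)/def2-SVP in the gas phase, unless something else is named, and a barrier is counted from the minimum at the reactant end of the path. Also, charges are IAO charges and bond orders are Wiberg bond orders in the IAO basis.

Walking along the path, the place to stop is the top, and the thing to look at there is the triangle of C7, H7a and H7b: at 56% of the stretch of the path in which the bonds change the electronic energy at B3LYP-D3(BJ)/def2-SVP in the gas phase is 85.6 kcal/mol above the minimum at the reactant end of the path, with H7a-H7b at 0.90 Å (bond order 0.55), C7-H7a at 2.06 Å (0.26), C7-H7b at 1.39 Å (0.42). As for the height of the climb, the calculation gives an 85.6 kcal/mol barrier in electronic energy above the minimum at the reactant end of the path at B3LYP-D3(BJ)/def2-SVP in the gas phase. A single point on the same geometry yields a 92.8 kcal/mol barrier in electronic energy above the minimum at the reactant end of the path at ωB97M-V/def2-TZVP//B3LYP-D3(BJ)/def2-SVP in the gas phase. Set against that height, the blind forecast of 78.0 kcal/mol for the barrier in electronic energy above the minimum at the reactant end of the path at B3LYP-D3(BJ)/def2-SVP in the gas phase was 7.6 kcal/mol too low.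

Where does the top sit in terms of the bonds? The blind forecast that the transition state would be late holds: judged by how far the bond changes have come, the transition state is late.

Next question for the notes is which of the changing bonds goes when. The forecast that C7-H7a would change before H7a-H7b along the path has the numbers leaning in its favour: the bond orders at the transition state put C7-H7a ahead, though it does not lead by enough on every measure for a firm call.

Then the overall look of the profile: the forecast that the path would run in two stages holds: the path runs in two stages through a single transition state, with no minimum between them.

What is left is the product end, where the distances from C7 to the two hydrogens and the energy are the things to check: at 98% of the stretch of the path in which the bonds change the electronic energy at B3LYP-D3(BJ)/def2-SVP in the gas phase is 82.2 kcal/mol above the minimum at the reactant end of the path, with H7a-H7b at 0.79 Å (bond order 0.91), C7-H7a at 2.68 Å (0.05), C7-H7b at 2.02 Å (0.08).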